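At the reactant end of the path, before any bond has started to change, all the atoms of the step are still in one molecule, and the whole change reads `C[n:2]1[n:7][n:4][c:9](-c2ccccc2-c2cccc(Cl)c2)[n:5]1>>C[N-:2][N+:5]#[C:9]c1ccccc1-c1cccc(Cl)c1.[N:7]#[N:4]`. The step drawn here, read from left to right, is a loss of dinitrogen from a 2,5-disubstituted tetrazole to a nitrile imine.

The starting material, `C[n:2]1[n:7][n:4][c:9](-c2ccccc2-c2cccc(Cl)c2)[n:5]1`, has a five-membered ring of four nitrogens and one carbon. Walk round it from the methyl group. N2 carries that methyl group and is joined to N7 and to N5. N7 is joined to N4, N4 to C9, and C9 to N5, and N5 closes the ring on N2. Three of the ring nitrogens are bare: N7, N4 and N5 carry no substituent. C9 carries the other group on the ring, a phenyl ring. That phenyl ring bears a second phenyl ring at the ortho position, on the carbon next to the one bonded to C9. The second phenyl ring has a chlorine meta to the link between the two phenyl rings. So the ring has two substituted atoms, N2 with its methyl group and C9 with its biaryl group, and N5 stands between them.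

Now the bonds. Two bonds break in this step: C9-N4 and N2-N7. No new bond forms between atoms that were apart in the ring. Cutting those two ring bonds frees the pair N7 and N4, still joined to each other, and they leave as `N#N`, drawn with a triple bond. The other three ring atoms stay in one open chain, `C[N-:2][N+:5]#[C:9]c1ccccc1-c1cccc(Cl)c1`. In that chain N2 keeps its methyl group and carries a negative formal charge. N5 stands in the middle with a positive formal charge and remains bonded to N2. C9 keeps its biaryl group and has N5 as its one other neighbour, with a triple bond drawn between the two. The ring is gone on this side of the arrow, and the reaction has turned one molecule into two. The chlorine and both phenyl rings stand on the same atoms at both ends of the step.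

Energies are electronic, at B3LYP-D3(BJ)/def2-SVP in the gas phase, counted from the minimum at the reactant end of the path; how far a bond has come means the share made of its change in Wiberg bond order between the path's two ends. The step has a barrier of 41.4 kcal/mol and a reaction energy of +20.5 kcal/mol. The saddle point in numbers: C9-N4 1.80 Å (bond order 0.52) and N2-N7 2.15 Å (bond order 0.34). At the saddle point the two breaking bonds have come 68% of their way on the mean; its class, 215 steps computed alike, has a median of 68%, with eight of ten from 67% to 70%: this step lies at that median. Up to a reaction energy of +18.9 kcal/mol, their median, these steps make up the less uphill half, with saddle points at a median of 68%; the other half at 68%: within a point of each other: in this class the two halves do not part; this step is of the more uphill half. Beside two other classes computed alike, from the most downhill on, each with its median reaction energy and the median of how far the bonds have come at its saddle points: 524 steps of the kind a 1,3-dipolar cycloaddition of a sulfine (a thiocarbonyl oxide) to an alkyne: -57.1 kcal/mol, 30%; 148 steps of the kind a transfer of two hydrogens from an amine borane to a carbonyl group: -16.1 kcal/mol, 38%; this step's own class, 215 steps: +18.9 kcal/mol, 68%. On a next step of this step's class allow for 2 points to either side of the class's median: eight of ten or more of its steps lie within that. At the more reliable ωB97M-V/def2-TZVP the median reaction energy for the 1,3-dipolar cycloaddition of a sulfine to an alkyne would be about -49 kcal/mol in place of -57.1 kcal/mol.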